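Start with the groups, straight off the drawing: `C1COC([C:8](=[CH2:7])/[CH:9]=[CH:11]\[CH:2]=[CH:5]/[CH3:1])O1>>C1COC(/[C:8]([CH3:7])=[CH:9]/[CH:11]=[CH:2]\[CH:5]=[CH2:1])O1`. At one end of the chain, C1 is the carbon of a methyl group attached to C5, and it carries H1. At the other end, C7 is a methylene end, double-bonded to C8. C8 bears the one ring in the molecule, attached through the acetal carbon, the carbon that stands between the two ring oxygens. That ring has five members: three carbons and two oxygens. C9, C11 and C2 each carry one hydrogen and nothing beyond the chain, and C5 has one hydrogen beside its methyl group.

The step drawn here, read from left to right, is a [1,7]-sigmatropic hydrogen shift.

Now count along the chain: C7, C8, C9, C11, C2, C5, C1, seven carbons in a row. The reactant has three double bonds among them, C8-C7, C11-C9 and C5-C2, separated by single bonds, and C1 stands outside this run as a saturated carbon. Both C11-C9 and C5-C2 are drawn cis. H1 is the atom that travels from one end of the chain to the other: H1-C1 breaks and H1-C7 forms. That is one bond formed and one broken, and the carbon skeleton is the same on both sides.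

The double bonds shift along the chain. C8-C7 drops to a single bond, C11-C9 drops to a single bond, and C5-C2 drops to a single bond. C9-C8 rises to a double bond, C2-C11 rises to a double bond, and C1-C5 rises to a double bond.

So the two ends swap roles. In the product, C7 is the methyl carbon, attached to C8, and C1 is the methylene end, attached to C5. The ring stays on C8 with none of its bonds touched, and C8 now sits in a double bond to C9 rather than to C7. The product still has three double bonds in a row of alternation, with C2-C11 drawn cis.

How far have the two bonds to H1 come at the saddle point?

Energies are electronic, at B3LYP-D3(BJ)/def2-SVP in the gas phase, counted from the minimum at the reactant end of the path; how far a bond has come means the share made of its change in Wiberg bond order between the path's two ends. 16.4 kcal/mol is the barrier, -0.5 kcal/mol the reaction energy. The saddle point in numbers: H1-C7 1.37 Å (bond order 0.45) and H1-C1 1.37 Å (bond order 0.46). There the two forming and breaking bonds have come 49% of their way on the mean; in its class, 167 steps computed alike, the median is 49% and eight of ten lie between 46% and 51%: this step lies inside that span. These steps split at their median reaction energy, -1.8 kcal/mol: the half with the lower reaction energies has its saddle points at a median of 48%, the other half at 50%: in this class the bonds have come less far at the saddle points of the steps with the lower reaction energies; this step is of the half with the higher reaction energies. Its class beside two others computed alike, in the order of their median reaction energies; each gives that median and the median of how far the bonds have come at the saddle points: 123 steps of the kind a 1,3-dipolar cycloaddition of an azomethine imine to an alkene: -37.4 kcal/mol, 31%; 162 steps of the kind a [3,3]-sigmatropic rearrangement of an allylic cyanate or thiocyanate to an isocyanate or isothiocyanate: -29.8 kcal/mol, 38%; this step's own class, 167 steps: -1.8 kcal/mol, 49%. Within 3 points of the median of this step's class: there lie eight of ten or more of its steps, and so much a next step of the class has to allow for; less far the lower that next step's reaction energy. This step's barrier is better taken from ωB97M-V/def2-TZVP, which on the same geometries gives 24.1 kcal/mol.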